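Take the step as drawn, `CC[C:9]#[N+:5][N-:3]C.c1coc([CH:4]=[O:8])n1>>CC[C:9]1=[N:5][N:3](C)[C@@H:4](c2ncco2)[O:8]1`, and read the groups off it. An ethyl group sits on C9, a methyl group sits on N3, and C4 carries a hydrogen and an oxazole ring, joined through the ring carbon that stands between the ring oxygen and the ring nitrogen. As drawn, from left to right, this step is a 1,3-dipolar cycloaddition of a nitrile imine to a carbonyl group. What are the two molecules on the left? One, `CC[C:9]#[N+:5][N-:3]C`, is the nitrile imine: you see C9 triple-bonded to N5, which has the formal positive charge, and N5 bonded to N3, which has the formal negative charge. The other, `[O:8]=[CH:4]c1ncco1`, is an aldehyde, with O8 double-bonded to C4. And on the right? The one product, `CC[C:9]1=[N:5][N:3](C)[C@@H:4](c2ncco2)[O:8]1`, is a neutral five-membered ring running C9, N5, N3, C4, O8 and back to C9. Which bonds are new? Two bonds form: C9-O8 and N3-C4. What has become of the multiple bonds? C4-O8 drops to a single bond, and C9-N5 is drawn as a double bond in the product. Look at C4 once more: with its hydrogen, the oxazole ring, N3 and O8 on it, the product has a stereocentre there, drawn with one configuration. Both levels are run on one set of geometries, from B3LYP-D3(BJ)/def2-SVP; electronic energies in the gas phase are used throughout; by reaction energy is meant the difference between the separate, relaxed molecules of the two sides. This step's reaction energy is -48.0 kcal/mol at B3LYP/def2-SVP and -53.7 kcal/mol at B3LYP-D3(BJ)/def2-SVP; that is a shift of -5.7 kcal/mol. For this class (67 counted steps), the shift has its median at -6.0 kcal/mol; -8.0 kcal/mol to -4.3 kcal/mol holds eight of ten; this step, one of those counted, lies inside that span. On a further step of the class, take 6.0 kcal/mol off the value at B3LYP/def2-SVP, and the result estimates that step's reaction energy at B3LYP-D3(BJ)/def2-SVP, allowing 2.0 kcal/mol, that span's farthest reach from its median; the margin tells how well the one level can stand in for the other in this class, not how accurate either is. Worked on this step, -48.0 kcal/mol less 6.0 kcal/mol makes -54.0 kcal/mol; the calculation at B3LYP-D3(BJ)/def2-SVP has -53.7 kcal/mol, a gap of 0.3 kcal/mol, inside the margin.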